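In `CO[c:8]1[cH:6][cH:4]c(=O)o[cH:5]1.C[C:7]#[C:9]C=O>>CO[C:8]1=[CH:6][C@@H:4]2C(=O)O[C@H:5]1[C:7](C)=[C:9]2C=O`, how do the bonds C4-C9 and C5-C7 get made, and what has to change for them?

The step drawn here, read from left to right, is a Diels-Alder reaction of a 2-pyrone with an alkyne.

The pyrone `CO[c:8]1[cH:6][cH:4]c(=O)o[cH:5]1` is a six-membered ring of five carbons and one oxygen, with a carbonyl group on a carbon next to that oxygen. Its reacting ends are C4 and C5, each bearing one hydrogen: C4 stands next to the carbonyl carbon, C5 next to the ring oxygen. Between them lie C6, which bears a hydrogen, and C8, which carries the methoxy group. The alkyne `C[C:7]#[C:9]C=O` has a methyl group on C7 and an aldehyde group on C9. C4-C9 forms and C5-C7 forms, and no bond breaks as drawn. In the drawn pyrone, C4-C6 and C8-C5 are double bonds; each drops to a single bond, while C6-C8 rises to a double bond. C9-C7 is a triple bond in the alkyne and a double bond in the product. In the product `CO[C:8]1=[CH:6][C@@H:4]2C(=O)O[C@H:5]1[C:7](C)=[C:9]2C=O`, C4 and C5 are bridgeheads joined by three two-atom bridges: C6 with C8, C7 with C9, and the carbonyl carbon with the ring oxygen.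

A solvent model enters by single points alone, on the geometries optimised in the gas phase; one level serves throughout, B3LYP-D3(BJ)/def2-SVP, and the energies are electronic; each barrier stands above the separated molecules. For this step a barrier of 14.2 kcal/mol in the gas phase stands beside one of 14.1 kcal/mol in a conductor-like polarizable continuum model of acetonitrile, and the shift is -0.1 kcal/mol. Looking at all 389 counted steps of this class, this change of medium moves the barrier by +1.3 kcal/mol in the median; +0.4 kcal/mol to +2.2 kcal/mol covers eight of ten steps; this step, itself counted, lies below that span. As for a further step of this class, add 1.3 kcal/mol to the value in the gas phase, and the result estimates that step's barrier in the conductor-like model of acetonitrile, the margin being 0.9 kcal/mol, the span's greatest distance from the median; the margin is on the shift alone, not on how true the continuum model is; more than half of the median shift is margin here (0.9 kcal/mol of 1.3 kcal/mol): the direction carries to a further step, the size much less so. On the present step 14.2 kcal/mol plus 1.3 kcal/mol comes out at 15.5 kcal/mol; computed in the conductor-like model of acetonitrile, the barrier is 14.1 kcal/mol; the two lie 1.4 kcal/mol apart, outside the margin; with nothing added the gap would be 0.1 kcal/mol: on this step the rule does worse than leaving the barrier as it is.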